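Bonds to make, bonds to break, each by its atom labels: I read them off the reaction as drawn, `C/[N:1]=[N+:4](\C)[N-:8]c1cccc(F)c1.FC(F)(F)[C:3]#[CH:5]>>C[N:1]1[N:4](C)[N:8](c2cccc(F)c2)[C:3](C(F)(F)F)=[CH:5]1`. As drawn, from left to right, this step is a 1,3-dipolar cycloaddition of an azimine to an alkyne.

Two bonds form, N1-C5 and N8-C3. N1-N4 drops to a single bond, and C5-C3, a triple bond in the alkyne, is a double bond in the product; the drawing has no bond that breaks outright.

The azimine is a chain of three nitrogens. N1, at one end, carries a methyl group and a double bond to N4. N4, in the middle, carries a second methyl group and the formal positive charge. N8, at the other end, is joined to N4 by a single bond, carries the formal negative charge and bears the aryl group, a phenyl ring with a fluorine meta to N8.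

The alkyne has a hydrogen on its terminal carbon, C5, and the trifluoromethyl group on its other carbon, C3. The drawing pairs the ends in one particular way: N1, the methyl end of the azimine, bonds to C5, the carbon with the hydrogen, and N8, the aryl end, bonds to C3, the carbon with the trifluoromethyl group.

At the saddle point the reacting atoms form a ring of five: N1, N4, N8, C3 and C5.

The product is a neutral five-membered ring of three nitrogens and two carbons, with the formal charges gone. Every group stays on the atom that carried it: methyl on N1 and on N4, the aryl group on N8, trifluoromethyl on C3, hydrogen on C5.

Geometries from B3LYP-D3(BJ)/def2-SVP; on them electronic energies in the gas phase, barriers from the separated molecules. +5.3 kcal/mol: by so much this step's barrier moves from B3LYP-D3(BJ)/def2-SVP, 4.1 kcal/mol, to B3LYP-D3(BJ)/def2-TZVP, 9.4 kcal/mol. Among the 255 steps of its class computed alike the median move is +5.2 kcal/mol; between +3.7 kcal/mol and +6.3 kcal/mol lie eight of ten: this step lies inside that span. Add the class's median to a barrier at B3LYP-D3(BJ)/def2-SVP: in eight of ten or more of these steps the sum lay within 1.5 kcal/mol of the barrier at B3LYP-D3(BJ)/def2-TZVP; on a next step of the class allow for as much. Held against this step: the sum, 9.3 kcal/mol, lies 0.1 kcal/mol from the barrier at B3LYP-D3(BJ)/def2-TZVP, 9.4 kcal/mol: inside the allowance.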